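Look at what the drawing puts on and beside the reacting atoms: `C/[C:9](c1ccc([N+](=O)[O-])cc1)=[S+:2]\[O-:1].CC(=O)[C:8]#[CH:3]>>CC(=O)[C:8]1=[CH:3][C@@:9](C)(c2ccc([N+](=O)[O-])cc2)[S:2][O:1]1`. What sits on C9? A methyl group and a phenyl ring, and that ring carries a nitro group at the position opposite C9. C9 also has a double bond to S2, S2 carries a formal positive charge, and S2 holds O1, which carries a formal negative charge. The left-hand molecule therefore offers a chain of three atoms, C9, S2 and O1, with substituents at its carbon end alone. And the other molecule? It is an alkyne, with C3 and C8 joined by a triple bond. C3 is the terminal carbon and bears one hydrogen. C8 bears an acetyl group, so a carbonyl carbon stands directly next to this reacting atom. The nitro group is bonded to none of the reacting atoms.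

The step drawn here, read from left to right, is a 1,3-dipolar cycloaddition of a sulfine (a thiocarbonyl oxide) to an alkyne.

What has to happen, then? Read the two sides against each other. On the right, C9 is bonded to C3 and O1 is bonded to C8, and neither link exists on the left. So two bonds form: C9-C3 and O1-C8. Each end of the three-atom chain of the sulfine takes one carbon of the alkyne. Which end goes to which carbon? As drawn, C9, with its methyl group and its nitro-substituted phenyl ring, joins C3, the carbon with the hydrogen. O1 joins C8, the carbon with the acetyl group. Does any bond break? None does: every link of the left side is still there on the right. C9-S2 drops to a single bond. C3-C8, triple on the left, is a double bond on the right, with the hydrogen still on C3 and the acetyl group still on C8. The formal charges on S2 and O1 are gone from the product, and these two atoms stay bonded to each other. What does C9 become? It now carries four different neighbours, the methyl group, the phenyl ring, C3 and S2, and the product is drawn with one defined configuration there. The product holds a ring of five atoms: O1, C8, C3, C9 and S2. At the saddle point the reacting atoms form a ring of five atoms.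

A bond's progress is the share made of its change in Wiberg bond order from end to end of the path; the energies, electronic, in the gas phase, at B3LYP-D3(BJ)/def2-SVP, count from the complex of the two partners. The barrier comes to 19.0 kcal/mol, the reaction energy to -51.2 kcal/mol. The saddle point in numbers: C9-C3 2.09 Å (bond order 0.41) and O1-C8 2.28 Å (bond order 0.24). At the saddle point the two forming bonds have come 32% of their way on the mean; its class, 405 steps computed alike, has a median of 30%, with eight of ten from 28% to 31%: this step lies at the upper edge of that span, within a point of its end. Cut in two at their median reaction energy, -57.5 kcal/mol, these steps stand so: the more downhill half has its saddle points at a median of 29%, the other half at 30%: within a point of each other: in this class the two halves do not part; this step is of the less downhill half. The 87 classes computed alike, cut in three by their median reaction energies: in the most downhill third (-107.9 kcal/mol to -31.5 kcal/mol) the classes' saddle points lie at a median of 27%, in the middle third at 39%, in the third at the uphill end (-9.5 kcal/mol to +39.7 kcal/mol) at 51%; this step's class, at -57.5 kcal/mol, is of the first third; for related steps textbooks know this direction, the more downhill the earlier the saddle point, as the Hammond postulate. On a next step of this step's class allow for 2 points to either side of the class's median: eight of ten or more of its steps lie within that. The def2-SVP basis is too small for the bonds of oxidised sulfur. With the geometries unchanged, a better level, ωB97M-V/def2-TZVP, gives this step a barrier of 25.4 kcal/mol and a reaction energy of -44.7 kcal/mol. At ωB97M-V/def2-TZVP the median reaction energy for this step's class would be about -50 kcal/mol in place of -57.5 kcal/mol.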